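Let us see which groups sit on or next to the reacting atoms in `c1coc(-[c:7]2nc[cH:4][n:8][n:3]2)c1.COB(OC)[C:6]#[CH:2]>>COB(OC)[c:6]1[c:7](-c2ccco2)nc[cH:4][cH:2]1.[N:8]#[N:3]`. In the six-membered ring of the triazine, C7 carries a furan ring, and its ring neighbours are N3 and an unlabelled nitrogen. C4 carries a hydrogen, and its ring neighbours are N8 and an unlabelled carbon. N3 and N8 are bonded to each other. On the alkyne, C6 carries a boron atom with two methoxy groups, and C2 carries a hydrogen. Two bonds form, C7-C6 and C4-C2. Two bonds break, C7-N3 and N8-C4. The atoms N3 and N8 leave as dinitrogen. The new six-membered ring is a pyridine: boron stands on C6, the furan ring stands on C7, and these two carbons are neighbours.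

As drawn, from left to right, this step is a Diels-Alder reaction of a triazine or pyridazine with an alkyne in which dinitrogen leaves in the same kinetic step. From the saddle point the path followed at this level leads down to the aromatic ring and dinitrogen and passes the bicyclic adduct's geometry without stopping at a minimum.

Two things stay open for us at the board: the place of the transition state on the way, and the sequence in which these bonds change. We fix our conventions before any number comes in: unless the sentence names something else, read every energy as electronic energy at B3LYP-D3(BJ)/def2-SVP in the gas phase and every barrier as measured from the complex of the two partners. Likewise, by bond order is meant the Wiberg bond order in the IAO basis.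

Where does the transition state lie? 16% of the stretch of the path in which the bonds change lies before the transition state. Now we look at the new bonds C4-C2 and C7-C6, and at the breaking bonds C7-N3 and N8-C4. In the calculation, the point at 16% of the stretch of the path in which the bonds change has an electronic energy at B3LYP-D3(BJ)/def2-SVP in the gas phase of 24.4 kcal/mol above the complex of the two partners, with 2.49 Å for C7-C6 (bond order 0.22), 1.90 Å for C4-C2 (0.50), 1.38 Å for C7-N3 (1.22), 1.40 Å for N8-C4 (1.18). The climb comes out as a 24.4 kcal/mol barrier at B3LYP-D3(BJ)/def2-SVP in the gas phase, in electronic energy, above the complex of the two partners. Beside it stands a 28.0 kcal/mol barrier at ωB97M-V/def2-TZVP//B3LYP-D3(BJ)/def2-SVP in the gas phase, in electronic energy, above the complex of the two partners.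

Which has come further at the transition state, C4-C2 or C7-C6? C4-C2 is further along than C7-C6 at the transition state. And with C7-N3 in view, at the transition state, C4-C2 is further along than C7-N3. How far have the four forming and breaking bonds come at the transition state? At the transition state the four forming and breaking bonds stand, on average, at 21% of their change in bond order; under 40% counts as early and over 60% as late, so it is early; the per cent of the stretch measures something else, the place on the way.

Do the bonds change together or one after the other? Along the path C4-C2 changes before C7-N3, and along the path C7-C6 changes before N8-C4. Along the path N8-C4 and C7-N3 change together. For the new bonds, C4-C2 reaches half of its change at 23% of the stretch of the path in which the bonds change, and C7-C6 reaches half of its change at 39% of that stretch. For the breaking bonds, C7-N3 reaches half of its change at 69% of that stretch, and N8-C4 reaches half of its change at 68% of that stretch. The path runs in two stages through a single transition state, with no minimum between them.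

We turn back to C7-N3 and N8-C4, the two bonds that break, and to the carbons C6 and C2 in the new ring. On the computed path, the point at 99% of the stretch of the path in which the bonds change has an electronic energy at B3LYP-D3(BJ)/def2-SVP in the gas phase of 49.8 kcal/mol below the complex of the two partners, with 1.43 Å for C7-C6 (bond order 1.27), 1.41 Å for C4-C2 (1.38), 2.28 Å for C7-N3 (0.09), 2.33 Å for N8-C4 (0.08). At 99% of that stretch the path is not yet at its end: the energy there lies 37.7 kcal/mol above the minimum at the product end of the path. The whole step comes to a reaction energy of -87.5 kcal/mol at B3LYP-D3(BJ)/def2-SVP in the gas phase, in electronic energy, between the minima at the two ends of the path.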